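Two groups stand at the reacting atoms of the reaction as drawn, `CCC(=O)/[C:5]([CH:3]=[CH2:2])=[CH:4]/[C:9](C)=[C:6]=O>>CCC(=O)[C:5]1=[CH:3][CH2:2][C:6](=O)[C:9](C)=[CH:4]1`. C6 is the central carbon of a ketene: it carries a doubly bound oxygen and is doubly bound to C9, which bears a methyl group. C2 is the unsubstituted methylene end of a vinyl group whose inner carbon, C3, is attached to C5. The step drawn here, read from left to right, is a six-electron ring closure of a dienylketene to a cyclohexa-2,4-dienone. The carbon chain from C3 to C9 runs through C5 and C4. C5 bears a propanoyl group, a ketone carbonyl with an ethyl group on it, and is doubly bound to C4, which carries one hydrogen. The one bond that forms is C6-C2, which joins the ketene carbon to the vinyl end. C3-C2 drops to a single bond, and C5-C3 rises to a double bond. C4-C5 drops to a single bond, and C9-C4 rises to a double bond. C6-C9 drops to a single bond. New in `CCC(=O)[C:5]1=[CH:3][CH2:2][C:6](=O)[C:9](C)=[CH:4]1` is a six-membered carbon ring, in which C6 is a ketone carbon and C2 a methylene group with two hydrogens. The two barriers are taken from the minimum at the reactant end of the path; one level serves throughout, B3LYP-D3(BJ)/def2-SVP, for geometries and harmonic frequencies too; free energies are for an ideal gas at 1 atm, 298.15 K; in this class one molecule passes through the saddle point. From electronic to Gibbs free energy a barrier adds three changes: zero-point energy, thermal enthalpy, and entropy times minus the temperature. A barrier of 6.3 kcal/mol in free energy stands beside this step's electronic barrier of 5.5 kcal/mol: the correction is +0.8 kcal/mol. The entropy term alone comes to +1.8 kcal/mol: a single molecule keeps its translation and nearly all its rotation on the way to the saddle point. Among 67 steps of this class the correction runs from +0.6 kcal/mol to +1.3 kcal/mol in four cases of five, with +1.0 kcal/mol as its median; the step told here lies inside that range. On a further step of the class add 1.0 kcal/mol to the electronic barrier and keep a margin of 0.4 kcal/mol: that held in at least four of five counted steps. The rule's answer for this step is 6.5 kcal/mol, the calculated barrier 6.3 kcal/mol; they part by 0.2 kcal/mol: inside the margin.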